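Nothing here is taken on trust, so the drawing comes first, atom by atom. Begin with `C[C:6]#[N+:9][CH2-:4]`: a methyl group sits on C6, a triple bond joins C6 to N9, and N9 carries C4, a methylene end. The formal positive charge stands on N9, the formal negative charge on C4. Next comes `C/[CH:1]=[N:8]/c1ccccc1`: C1 carries a methyl group and one hydrogen, a double bond joins C1 to N8, and N8 carries a phenyl ring. The product side is `C[C:6]1=[N:9][CH2:4][N:8](c2ccccc2)[C@H:1]1C`. Reading across the two sides, C6-C1 forms, C4-N8 forms, C6-N9 drops to a double bond, and C1-N8 drops to a single bond. The product holds a five-membered ring besides the phenyl ring. C4 now stands between N9 and N8 as a ring methylene. The methyl groups stay on C6 and C1, and the phenyl ring stays on N8. The drawing moves no hydrogen from one atom to another.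

As drawn, from left to right, this step is a 1,3-dipolar cycloaddition of a nitrile ylide to an imine.

The drawing holds no distance and no energy, so each of these has to be asked for, and the terms come before the numbers: energies are given in electronic energy at B3LYP-D3(BJ)/def2-SVP in the gas phase and a barrier is counted from the complex of the two partners, unless something else is named. Likewise, by bond order is meant the Wiberg bond order in the IAO basis, by charge the IAO charge.

Look at C6 and C1, then at C4 and N8: how long are these two contacts on the climb, and what bond order does each carry? 24% into the stretch of the path in which the bonds change, the electronic energy at B3LYP-D3(BJ)/def2-SVP in the gas phase stands at 5.5 kcal/mol above the complex of the two partners; C6-C1 is 2.38 Å long (bond order 0.18), C4-N8 is 2.74 Å long (0.08).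

Where does the transition state lie? The transition state comes at 39% of the stretch of the path in which the bonds change. Is that early or late by the bond orders? Early or late is judged here by the bond orders: on average the two forming bonds have come 25% of their way at the transition state (early under 40%, late over 60%), which makes it early; the place on the way, in per cent of the stretch, is a second measure. Along the path the bonds change in one stage.

How high is the pass at that saddle point? The climb comes out as a 6.9 kcal/mol barrier in electronic energy above the complex of the two partners at B3LYP-D3(BJ)/def2-SVP in the gas phase. Beside it stands an 8.8 kcal/mol barrier in electronic energy above the complex of the two partners at ωB97M-V/def2-TZVP//B3LYP-D3(BJ)/def2-SVP in the gas phase.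

Past the transition state, how long are C6-C1 and C4-N8, and what bond order does each carry? 98% into the stretch of the path in which the bonds change, the electronic energy at B3LYP-D3(BJ)/def2-SVP in the gas phase stands at 42.4 kcal/mol below the complex of the two partners; C6-C1 is 1.55 Å long (bond order 0.96), C4-N8 is 1.66 Å long (0.88). At 98% of that stretch the path is not yet at its end: the energy there lies 16.9 kcal/mol above the minimum at the product end of the path. The calculation gives a reaction energy of -59.3 kcal/mol in electronic energy between the minima at the two ends of the path at B3LYP-D3(BJ)/def2-SVP in the gas phase.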